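I read the drawing before anything else. The reactant is `CO[C@H](O)C(=O)C#N`, with labels `C[O:8][C@H:1](O)[C:9](=O)[C:7]#N`. C1 carries a hydrogen, a hydroxyl group and the methoxy oxygen O8. Its neighbour C9 is a carbonyl carbon, and C9 carries the cyano carbon C7. So two substituted carbons stand side by side, each with one group that has a different place in the product.

The product is `C[O:8][C:9](=O)[C@H:1](O)[C:7]#N`. There O8 is bonded to C9, so the methoxy group is part of a methyl ester. C7 is bonded to C1, next to the hydroxyl group. I list the changes. C9-C7 breaks. C1-O8 breaks. C1-C7 forms. C9-O8 forms. The bond between C1 and C9 is drawn on both sides. The reacting atoms C1, O8, C9 and C7 make a ring of four atoms at the transition state.

What would one say from the structures alone? The forecaster reasoned that the cyano group makes the carbonyl carbon strongly electrophilic, so that the methoxy oxygen could begin to bond there early. It reasoned that the hydroxyl oxygen could donate into the carbon that gives up the methoxy group. The forecaster thought the cyano group would leave sensibly only once its carbon had gained the new oxygen. The forecaster concluded that the oxygen transfer should be ahead of the carbon transfer. The new carbon-oxygen contact was expected to be fairly short and the new carbon-carbon contact still long. On the cost, the forecaster argued that two strong bonds would be partly broken in a tight four-membered arrangement. It thought that the electronic help from the acyl cyanide and the hydroxyl group should bring the cost down somewhat.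

Now the saddle point itself. I ask for all four distances at once, and the calculation gives C9-C7 at 1.58 Å and C1-O8 at 2.36 Å and C1-C7 at 2.23 Å and C9-O8 at 1.46 Å at the transition state. On the forming carbon-carbon contact: the forecast of 2.25 Å for C1-C7 was 0.02 Å too long, which counts as a hit. On the forming carbon-oxygen contact: the forecast of 1.85 Å for C9-O8 was 0.39 Å too long.

Distances alone do not tell me how far each bond has changed. I need bond orders, and a convention for them: by bond order is meant the Wiberg bond order in the IAO basis, by charge the IAO charge, at B3LYP-D3(BJ)/def2-SVP on the data set's geometries. I take the two breaking bonds as a pair: the bond order of C1-O8 at the transition state, 0.08, is smaller than that of C9-C7, 0.79. I take the two forming bonds as a pair: the bond order of C1-C7 at the transition state, 0.13, is smaller than that of C9-O8, 0.81. Turned into shares of change for the oxygen's two bonds: C1-O8 stands at 94% of its change in bond order at the transition state, and C9-O8 stands at 76% of its change in bond order. For the cyano carbon's two bonds: C9-C7 stands at 21% of its change in bond order, and C1-C7 stands at 12% of its change in bond order. On the two forming bonds: the blind forecast that C9-O8 would be further along than C1-C7 at the transition state holds: C9-O8 is further along than C1-C7 at the transition state.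

Where does the charge sit in this four-membered arrangement? For the carbon that gives up the oxygen, and for that oxygen, the calculation gives 0.24 e on C1 at the transition state and -0.44 e on O8.

Which side does the saddle point look like? The average is what I want: on average the four forming and breaking bonds stand at 51% of their change in bond order. The calculation's verdict on position is that the saddle point is central.

Only now do I ask about energies, and I fix the convention: unless something else is named, an energy here is an electronic energy at B3LYP-D3/TZVP in the gas phase, and a barrier is counted from the reactant as the data set optimised it on its own. The RGD1 data set gives the energies, at B3LYP-D3/TZVP; ours, on the set's geometries, are the bond orders and charges, at B3LYP-D3(BJ)/def2-SVP; the set assigned the saddle point to this reaction with a trained classifier, and it reports no path followed from it at a DFT level. The data set lists this step in the opposite direction: the side told here as the reactant is the one that it lists as the product, and the barrier told here is counted from the data set's own energies of the saddle point and of that side.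

How high is the climb? The calculation gives a 67.5 kcal/mol barrier in electronic energy at B3LYP-D3/TZVP in the gas phase (above the reactant as the data set optimised it on its own). On the barrier: the blind forecast of 42.0 kcal/mol for the barrier in electronic energy at B3LYP-D3/TZVP in the gas phase (above the reactant as the data set optimised it on its own) was 25.5 kcal/mol too low.

How do the two sides compare? The calculation gives a reaction energy in electronic energy at B3LYP-D3/TZVP in the gas phase (between the molecules of the two sides, each as the data set optimised it on its own) that comes to -18.3 kcal/mol. That leaves the way back, for which the calculation gives an 85.8 kcal/mol reverse barrier in electronic energy at B3LYP-D3/TZVP in the gas phase (above the product as the data set optimised it on its own).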